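What happens, bond by bond, in this step: `C/[C:8](C(=O)C(F)(F)F)=[S+:9]\[O-:4].C[C:6]#[C:3]C=O>>C[C@@:8]1(C(=O)C(F)(F)F)[S:9][O:4][C:6](C)=[C:3]1C=O`?

Look at the groups on the reacting atoms. C8 carries a methyl group and a carbonyl group that bears a trifluoromethyl group, and C8 is double-bonded to S9. S9 is drawn with a formal positive charge and carries O4, which is drawn with a formal negative charge. On the other molecule, C3 and C6 share a triple bond: C3 carries an aldehyde group and C6 a methyl group. To keep the two molecules apart, partner A is `C/[C:8](=[S+:9]\[O-:4])C(=O)C(F)(F)F`, which bears O4, C8 and S9, and partner B is `C[C:6]#[C:3]C=O`, which bears C3 and C6.

As drawn, from left to right, this step is a 1,3-dipolar cycloaddition of a sulfine (a thiocarbonyl oxide) to an alkyne. This sulfine has two forms, and this step starts from the one with the larger group on carbon across from the oxygen; its barrier and reaction energy count from that form alone.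

Compare the two sides of the drawing. Two bonds form, C8-C3 and O4-C6. C8-S9 is double on the left and single on the right, and C3-C6 is triple on the left and double on the right. The new ring holds five atoms: C8, S9, O4, C6 and C3.

Do the two new bonds arise in one stage, or in separate stages? Along the path the bonds change in one stage. How long are they at the transition state? The optimised saddle point has lengths of 2.15 Å for C8-C3 and 2.17 Å for O4-C6 at the transition state. For comparison, the path ends with C8-C3 measuring 1.52 Å at the product end of the path and O4-C6 measuring 1.34 Å.

Lengths are one measure, and bond orders are another: by bond order is meant the Wiberg bond order in the IAO basis, by charge the IAO charge, at B3LYP-D3(BJ)/def2-SVP. How far has each new bond come? C8-C3 has made 37% of its change in bond order at the transition state, and O4-C6 has made 26% of its change in bond order. On average the two forming bonds stand at 31% of their change in bond order, and the transition state is early. What of the multiple bonds drawn on the left? The optimised structure has a C8-S9 bond order of 1.24 at the transition state and a C3-C6 bond order of 2.28.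

Which partner gives electrons? Partner B has given up 0.07 e of charge at the transition state, and partner A has taken up 0.07 e of charge at the transition state.

Energies come next, and the level is ωB97M-V/def2-TZVP//B3LYP-D3(BJ)/def2-SVP in the gas phase, the energies are given in free energy (harmonic, 1 atm) and a barrier is counted from the separated molecules, unless something else is named. What does it cost to bend each partner into shape? The electronic distortion energy of partner A at B3LYP-D3(BJ)/def2-SVP in the gas phase, 17.5 kcal/mol, is larger than that of partner B, 12.0 kcal/mol. Against that cost stands an electronic interaction energy of -19.9 kcal/mol between the two distorted partners at the transition state at B3LYP-D3(BJ)/def2-SVP in the gas phase.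

How high is the climb, then? The step has a barrier of 36.3 kcal/mol in free energy (harmonic, 1 atm) above the separated molecules at ωB97M-V/def2-TZVP//B3LYP-D3(BJ)/def2-SVP in the gas phase.

And where does it end? The step closes with a -38.9 kcal/mol reaction energy in free energy (harmonic, 1 atm) between the separate, relaxed molecules of the two sides at ωB97M-V/def2-TZVP//B3LYP-D3(BJ)/def2-SVP in the gas phase.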